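Look at `CC(=O)[C:4]#[N+:8][O-:9].N#CC[N:3]=[CH2:5]>>CC(=O)[C:4]1=[N:8][O:9][CH2:5][N:3]1CC#N`: C4-N3 and O9-C5 are the bonds you have to make, and no bond is drawn as breaking outright. The step drawn here, read from left to right, is a 1,3-dipolar cycloaddition of a nitrile oxide to an imine.

What are you starting from? The nitrile oxide is `CC(=O)[C:4]#[N+:8][O-:9]`: C4 carries an acetyl group and is triply bonded to N8, which has a formal positive charge, and N8 is bonded to O9, which has a formal negative charge. The imine is `[CH2:5]=[N:3]CC#N`: C5 is a methylene end, doubly bonded to N3, and N3 carries a cyanomethyl group. What happens to the multiple bonds? C4-N8 is triple on the left of the arrow and double on the right, and N3-C5 drops to a single bond. And what is new in `CC(=O)[C:4]1=[N:8][O:9][CH2:5][N:3]1CC#N`? It has a five-membered ring with no formal charge on any atom: C5 is now a methylene group between N3 and O9, and C4 bears the acetyl group, N3 and N8.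

Geometries from B3LYP-D3(BJ)/def2-SVP; on them electronic energies in the gas phase, barriers from the separated molecules. Between B3LYP/def2-SVP and B3LYP-D3(BJ)/def2-SVP this step's barrier moves by -7.4 kcal/mol: from 10.5 kcal/mol to 3.1 kcal/mol. Among the 72 steps of its class computed alike the median move is -7.6 kcal/mol; between -8.8 kcal/mol and -5.9 kcal/mol lie eight of ten: this step lies inside that span. Take the barrier at B3LYP/def2-SVP of a next step computed alike and add the median of its class; the barrier at B3LYP-D3(BJ)/def2-SVP should lie within 1.7 kcal/mol of that: in the class itself that held for eight of ten or more of the steps. Taken as it is, this step's barrier at B3LYP/def2-SVP misses the one at B3LYP-D3(BJ)/def2-SVP by 7.4 kcal/mol; the class's median added gives a sum of 2.9 kcal/mol, 0.2 kcal/mol away: within the allowance. This step is one of the 72 steps counted.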